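`COC(=O)C[N+:7]([B-:5](F)(F)[CH2:1][CH:6]=[CH2:9])=[CH2:3]`

I start with what stays the same. Both reactions share one core: B5 carries two fluorines and the chain of C1, C6 and C9, and B5 is joined to N7, which is double bonded to C3. The (methoxycarbonyl)methyl member is `COC(=O)C[N+:7]([B-:5](F)(F)[CH2:1][CH:6]=[CH2:9])=[CH2:3]>>COC(=O)C[N:7]([B:5](F)F)[CH2:3][CH2:9][CH:6]=[CH2:1]`. The methyl member is `C[N+:7]([B-:5](F)(F)[CH2:1][CH:6]=[CH2:9])=[CH2:3]>>C[N:7]([B:5](F)F)[CH2:3][CH2:9][CH:6]=[CH2:1]`.

I read the bonds off the drawings. In each reaction C9-C3 forms and C1-B5 breaks. C6-C1 rises to a double bond. C9-C6 drops to a single bond, and so does N7-C3. The reacting atoms form a ring of six atoms: C1, C6, C9, C3, N7 and B5.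

One thing differs: the group on N7. It is (methoxycarbonyl)methyl in one member and methyl in the other. N7 neither takes a new bond nor parts with one as drawn. Its neighbours do: C3 takes the new bond, and B5 gives up the old one. The varied group stands on the atom between them.

I have three questions. What does the group do to the barrier? What happens at C9-C3 and at C1-B5 at the saddle point? Where does each step end?

I take the barrier now, and I need energies for it. What follows is electronic energy at ωB97M-V/def2-TZVP on geometries from B3LYP-D3(BJ)/def2-SVP in the gas phase, with each barrier counted from the reactant at its lowest located minimum, wherever nothing else is named. In the calculation, from the (methoxycarbonyl)methyl member to the methyl member the barrier in electronic energy above the reactant at its lowest located minimum at ωB97M-V/def2-TZVP//B3LYP-D3(BJ)/def2-SVP in the gas phase goes up by 1.6 kcal/mol, from 7.1 kcal/mol to 8.7 kcal/mol.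

Now the saddle points. The group stands on N7, right beside C3. The next bond to ask about is C9-C3, and then C1-B5. Charges are IAO charges and bond orders are Wiberg bond orders in the IAO basis, at B3LYP-D3(BJ)/def2-SVP. I put the two transition states side by side: the two members are about the same in the C9-C3 distance, the C1-B5 distance, the charge on C9, the charge on C1, the charge on B5 and the charge on C3, all at the transition state.

Where on the path do they stand? The transition state is early in both members.

Now the end of the step. In each product N7 is bonded to B5 and to C3, and the formal charges on N7 and B5 are gone. For these products, the reaction energy in electronic energy between the reactant and the product, each at its lowest located minimum at ωB97M-V/def2-TZVP//B3LYP-D3(BJ)/def2-SVP in the gas phase for the (methoxycarbonyl)methyl member, -27.0 kcal/mol, is lower than that for the methyl member, -24.6 kcal/mol.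

One pair of barriers remains for me to look at. The barrier in electronic energy above the reactant at its lowest located minimum at B3LYP-D3(BJ)/def2-SVP in the gas phase for the methyl member, 5.5 kcal/mol, is higher than that for the (methoxycarbonyl)methyl member, 4.4 kcal/mol.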